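Between the two sides of `C[CH2:9][C:5]Cl>>C/[CH:9]=[CH:5]\Cl`, the bond H9-C5 has to be made and the bond H9-C9 has to be broken. The step drawn here, read from left to right, is a 1,2-shift of hydrogen in a singlet carbene. On the left stands `C[CH2:9][C:5]Cl`, a neutral carbene whose carbene carbon is C5. C5 carries a chlorine atom and an ethyl group, and it has two bonds and no hydrogen on this side. C9 is the methylene carbon of that ethyl group, and H9 is one of its two hydrogens; a methyl group sits on C9. On the right stands `C/[CH:9]=[CH:5]\Cl`, a neutral chloropropene, an open-chain alkene with no carbene centre. H9-C5 is the new bond on this side, and H9-C9 is lost. C9-C5, drawn single on the left, rises to a double bond. The drawing of the product places the methyl group on C9 and the chlorine atom on C5 on the same side of that double bond.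

In this class one molecule becomes another; everything here is at B3LYP-D3(BJ)/def2-SVP in the gas phase, the geometries and harmonic frequencies too; both reaction energies are taken between the reactant and the product, each at its lowest located minimum, the reactant side's energy being taken off the product side's; free energies are for ideal gases at 298.15 K, each species at 1 atm. The correction of this step is +2.0 kcal/mol: its reaction energy is -62.0 kcal/mol in electronic energy and -60.0 kcal/mol in free energy. The number of molecules stays the same, so translation and nearly all rotation carry over: the entropy term alone comes to +0.7 kcal/mol; zero-point energy and thermal enthalpy make up the other +1.3 kcal/mol of the correction. Across all classes, over 14,077 computed steps in which one molecule becomes another (none larger than 26 non-hydrogen atoms), the correction has a median of 0.0 kcal/mol, and four in five lie between -1.7 kcal/mol and +2.8 kcal/mol; for a step whose class is not counted, that gives: the electronic reaction energy as it stands, margin 2.8 kcal/mol. Counting this class alone, 117 steps give a median correction of +1.7 kcal/mol, four in five between +0.3 kcal/mol and +2.8 kcal/mol; this step lies inside that range. Knowing the class sharpens the estimate: add 1.7 kcal/mol to the electronic reaction energy of a further step to reach the one in free energy, margin 1.4 kcal/mol, that range's farthest reach from its median; neither margin says how accurate a reaction energy is at this level: each measures the spread of the correction. This step by the coarser rule: -62.0 kcal/mol unchanged, against -60.0 kcal/mol from the calculation, a gap of 2.0 kcal/mol, inside that rule's margin of 2.8 kcal/mol. By the class's rule the estimate is -62.0 kcal/mol plus 1.7 kcal/mol, or -60.3 kcal/mol: a gap of 0.3 kcal/mol to the computed -60.0 kcal/mol, inside that rule's margin of 1.4 kcal/mol; on this step the class's rule is the closer of the two.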